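`Cc1ccc([S@:2]([CH2:9][CH:5]=[CH2:4])=[O:1])cc1`

Five atoms carry the whole event: O1, S2, C9, C5 and C4 form the ring at the transition state, with O1 bonded to S2, S2 to C9, C9 to C5 and C5 to C4 in the starting sulfoxide. Closing the gap between C4 and O1 completes the ring. In `Cc1ccc([S@:2]([CH2:9][CH:5]=[CH2:4])=[O:1])cc1>>Cc1ccc([S:2][O:1][CH2:4][CH:5]=[CH2:9])cc1` the bond C4-O1 forms and C9-S2 breaks. Within the allyl unit C4-C5 drops to a single bond and C5-C9 rises to a double bond, while outside it O1-S2 drops to a single bond, and the product holds the allyl group on oxygen.

The one change concerns the remaining group on S2. In `[CH2:4]=[CH:5][CH2:9][S@:2](=[O:1])c1ccc(C)cc1` it is a 4-methylphenyl group, in `[CH2:4]=[CH:5][CH2:9][S@:2](C)=[O:1]` a methyl group. This group sits directly on an atom that gives up a bond, one atom away from O1 and from C9, and outside the ring itself. What does the exchange do to the barrier? Does it alter how far each bond has come at the saddle point, or the charge on the sulfur atom that bears the group? Does it move the end point of the step?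

For the energies, the level is ωB97M-V/def2-TZVP//B3LYP-D3(BJ)/def2-SVP in the gas phase and the energies are given in electronic energy, unless something else is named; a barrier is counted from the minimum at the reactant end of the path. According to the calculation, going from the 4-methylphenyl member to the methyl member raises the barrier in electronic energy above the minimum at the reactant end of the path at ωB97M-V/def2-TZVP//B3LYP-D3(BJ)/def2-SVP in the gas phase by 1.4 kcal/mol, from 24.2 kcal/mol to 25.6 kcal/mol.

The transition states are then examined bond by bond, and here by bond order is meant the Wiberg bond order in the IAO basis, by charge the IAO charge, at B3LYP-D3(BJ)/def2-SVP. The varied group stands on S2. The bond to ask about at the outset is C9-S2, set against its partner C4-O1. In the aryl case, at the transition state of the 4-methylphenyl member, C4-O1 is less advanced than C9-S2. In the alkyl case, at the transition state of the methyl member, C4-O1 is less advanced than C9-S2. As to the place of the saddle point along the path, the transition state is central in both members.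

Next comes the distribution of charge over the ring atoms. Side by side, the two members are about the same in the share of its change in bond order that C4-O1 has made, the share of its change in bond order that C9-S2 has made, the charge on C4, the charge on C9 and the charge on O1, all at the transition state. The atom left out of that comparison is S2, the one that carries the exchanged group, and for it the charge on S2 at the transition state of the 4-methylphenyl member, 0.70 e, is more positive than that at the transition state of the methyl member, 0.67 e.

Where does the step end? The sulfenate products `[CH2:9]=[CH:5][CH2:4][O:1][S:2]c1ccc(C)cc1` and `[CH2:9]=[CH:5][CH2:4][O:1][S:2]C` differ in the same group as the reactants, still on S2, and the computed end points show that the reaction energy in electronic energy between the minima at the two ends of the path at ωB97M-V/def2-TZVP//B3LYP-D3(BJ)/def2-SVP in the gas phase for the 4-methylphenyl member, 0.7 kcal/mol, and that for the methyl member, 0.9 kcal/mol, are about the same.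

The barriers can finally be read at the level of the geometries themselves. There the aryl sulfoxide has a barrier for the 4-methylphenyl member of 11.7 kcal/mol in electronic energy above the minimum at the reactant end of the path at B3LYP-D3(BJ)/def2-SVP in the gas phase. The alkyl sulfoxide has a barrier for the methyl member of 13.1 kcal/mol in electronic energy above the minimum at the reactant end of the path at B3LYP-D3(BJ)/def2-SVP in the gas phase.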